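Take the reaction as drawn, `CCO[CH2:9][C:8][N:3](C)C>>CCO/[CH:9]=[CH:8]/[N:3](C)C`, and read off what sits on the two reacting carbons: C9 carries the ethoxy group through its oxygen, and C8, right next to it, carries the dimethylamino group through N3.

The step drawn here, read from left to right, is a 1,2-shift of hydrogen in a singlet carbene.

Which carbon is the carbene carbon? Count the bonds in the reactant and you have it. C8 is drawn with two bonds, one to C9 and one to N3, and it bears no hydrogen. C9 is a methylene carbon: it bears two hydrogens, H9 among them, and beyond those it is bonded to the ethoxy oxygen and to C8. What about the rest of the molecule? The ethyl part of the ethoxy group and the two methyl groups on N3 carry no labels of change, and you find them drawn the same way on both sides of the arrow. Neither structure has a ring.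

Now, which bonds change? Follow the named hydrogen. Where does H9 start? On C9, and that is where you find the bond that goes: H9-C9 breaks. Where does it end up? On the carbene carbon: H9-C8 forms. The two carbons stay joined to each other, and C9-C8 rises to a double bond. You can also check C8-N3 on the drawing: it is a single bond on both sides. The second hydrogen on C9 stays in place, and so does the ethoxy oxygen.

And what is new in the product, `CCO/[CH:9]=[CH:8]/[N:3](C)C`? It has a carbon-carbon double bond, and each of its two carbons now bears one hydrogen, C9 with the ethoxy group beside it and C8 with the dimethylamino group.

In this class one molecule passes through the saddle point; level, geometries and harmonic frequencies: B3LYP-D3(BJ)/def2-SVP; an ideal gas, 298.15 K, 1 atm; barriers count from the reactant at its lowest located minimum.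

The Gibbs free energy of activation is the electronic barrier plus the changes in zero-point energy and thermal enthalpy, plus the entropy term, which is minus the temperature times the change in entropy.

In electronic energy 27.7 kcal/mol, in free energy 25.6 kcal/mol: this reaction's correction comes to -2.1 kcal/mol.

117 reactions of the class are counted: their median correction is -1.6 kcal/mol, and four of five run from -2.6 kcal/mol to -0.8 kcal/mol; here it lies inside that range.

For a further reaction of the class: its electronic barrier less 1.6 kcal/mol, margin 1.0 kcal/mol: enough in at least four of five counted reactions.

Here: 26.1 kcal/mol with the median correction, 25.6 kcal/mol by the calculation: 0.5 kcal/mol apart, inside the margin.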